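`O=[C:4]1[CH2:2][C@:7](c2ccccc2)(c2ccccc2F)[O:9]1>>O=[C:4]=[O:9].Fc1ccccc1[C:7](c1ccccc1)=[CH2:2]`

`N#Cc1cccc([C@:7]2(c3ccccc3)[CH2:2][C:4](=O)[O:9]2)c1>>N#Cc1cccc([C:7](c2ccccc2)=[CH2:2])c1.O=[C:4]=[O:9]`

The two reactions drawn here belong to one class: read from left to right, each is a loss of carbon dioxide from a beta-lactone ([2+2] cycloreversion to an alkene).

One group is the single change between the two structures: the aryl group on C7 is 2-fluorophenyl in the 2-fluorophenyl member and 3-cyanophenyl in the 3-cyanophenyl member. Each reactant is a beta-lactone, a four-membered ring of C2, C4, O9 and C7. C4 is the carbonyl carbon and carries the oxygen outside the ring, C2 is a methylene, and O9 is the ring oxygen, bonded to C4 and C7. C7 carries two aryl groups, and one of them is an unsubstituted phenyl ring in both members. In both reactions two ring bonds break, C2-C4 and C7-O9. C2-C7 rises to a double bond, and O9-C4 rises to a double bond. The changed aryl group is bonded directly to C7, one of the atoms that loses a bond. The substituent on that aryl group stands further off: in the 2-fluorophenyl member the fluorine sits on the ring carbon next to the one bonded to C7, and in the 3-cyanophenyl member the cyano group sits one ring position beyond that. In each reaction the products are carbon dioxide, made up of C4, O9 and the carbonyl oxygen, and an alkene with C2 as its terminal methylene and both aryl groups on C7.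

Which barrier is the lower is said only for gaps over 1.0 kcal/mol; electronic energy and the gas phase apply to every barrier here; no structure is optimised anew for either level: the geometries are those of B3LYP-D3(BJ)/def2-SVP; both members' barriers are counted from the reactant at its lowest located minimum. For the 2-fluorophenyl member the barrier at B3LYP/def2-SVP is 31.1 kcal/mol, for the 3-cyanophenyl member it is 29.8 kcal/mol; between the two lies a gap of 1.3 kcal/mol, the 3-cyanophenyl member being the lower. At B3LYP-D3(BJ)/def2-SVP the calculation gives 29.7 kcal/mol for the 2-fluorophenyl member and 28.5 kcal/mol for the 3-cyanophenyl member, a gap of 1.2 kcal/mol with the 3-cyanophenyl member as the lower. Going from B3LYP/def2-SVP to B3LYP-D3(BJ)/def2-SVP, the barrier of the 2-fluorophenyl member moves by -1.4 kcal/mol, that of the 3-cyanophenyl member by -1.3 kcal/mol: the gap (the 3-cyanophenyl member's barrier less the 2-fluorophenyl member's) goes from -1.3 kcal/mol to -1.2 kcal/mol and so moves by 0.1 kcal/mol. Among 196 counted pairs that 106 reactions of the class form, 0.7 kcal/mol is the median size of a barrier's move and 0.2 kcal/mol that of a gap's; eight of ten gaps move by 0.4 kcal/mol or less; counted over the 147 pairs whose gap is called at B3LYP/def2-SVP: the same order at B3LYP-D3(BJ)/def2-SVP in 144, the other order in none, too close to call in 3; the count takes in this pair too. As for a further pair of this class, the gap at B3LYP-D3(BJ)/def2-SVP is estimated as the gap at B3LYP/def2-SVP, plus or minus 0.4 kcal/mol in eight cases of ten; the barriers themselves move at least twice as far: 0.7 kcal/mol in the median against 0.2 kcal/mol; how true either level is lies outside these numbers. Worked on this pair: a move of 0.1 kcal/mol, within the allowance of 0.4 kcal/mol; the 3-cyanophenyl member has the lower barrier at B3LYP/def2-SVP and at B3LYP-D3(BJ)/def2-SVP alike: the order holds.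

How often such an estimate holds was counted on some computed cases of the class; for further cases it may hold less often.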